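`O[c+]1[n-][c:1](O)[cH:7][nH:6]1`

The atoms that take part form a ring of three: C1, C7 and the hydrogen H7 that passes between them. In the reactant `O[c+]1[n-][c:1](O)[cH:7][nH:6]1` this hydrogen sits on C7, a ring carbon joined on one side to C1 and on the other to N6. C1 carries a hydroxyl group. N6 carries a hydrogen of its own.

What has to happen can be read from the product `OC1=N[C@H:1](O)[C-:7]=[NH+:6]1`. C7-H7 breaks and C1-H7 forms, so the hydrogen moves from one carbon to its direct neighbour. C1 ends with four single bonds and becomes a stereocentre, and C7 is left with a formal negative charge next to a positively charged N6. As drawn, C1-C7 drops to a single bond and C7-N6 rises to a double bond.

Three questions are open. How does H7 stand between its two carbons as it crosses? Where on the path does the transition state lie? How high is the barrier?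

Two conventions come in ahead of the numbers. For what follows, the level is B3LYP-D3(BJ)/def2-SVP in the gas phase and the energies are given in electronic energy, unless something else is named; a barrier is counted from the minimum at the reactant end of the path. As for the second convention, the bond orders are of Wiberg's kind, in the IAO basis.

The place to look in the molecule is the small triangle, with H7 still on the side of C7. The calculation finds that at 22% of the stretch of the path in which the bonds change the electronic energy at B3LYP-D3(BJ)/def2-SVP in the gas phase is 50.1 kcal/mol above the minimum at the reactant end of the path, with C1-H7 at 1.57 Å (bond order 0.15), C7-H7 at 1.19 Å (0.76).

Does the crossing pause anywhere, with a resting place on the way? According to the calculation, the path runs in one stage.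

Where does each of the two bonds to hydrogen reach its midpoint? For the bond that opens, the calculation gives that C7-H7 is half changed at 43% of the stretch of the path in which the bonds change. For the bond that closes, C1-H7 is half changed at 46% of that stretch.

Where, then, is the top? In the calculation the transition state comes at 55% of that stretch. On the state of the two bonds there, at the transition state, C7-H7 and C1-H7 are about equally far along. On its character, judged by how far the bond changes have come, the transition state is late.

How high is that top? The calculation gives a barrier of 65.0 kcal/mol in electronic energy above the minimum at the reactant end of the path at B3LYP-D3(BJ)/def2-SVP in the gas phase. A second level on the same geometries gives a barrier of 60.5 kcal/mol in electronic energy above the minimum at the reactant end of the path at ωB97M-V/def2-TZVP//B3LYP-D3(BJ)/def2-SVP in the gas phase.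

What remains to look at is the far side of the top, with H7 over on C1 and C7 left bare. The calculation finds that at 77% of the stretch of the path in which the bonds change the electronic energy at B3LYP-D3(BJ)/def2-SVP in the gas phase is 62.4 kcal/mol above the minimum at the reactant end of the path, with C1-H7 at 1.16 Å (bond order 0.75), C7-H7 at 1.72 Å (0.14).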